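At the reactant end of the path, before any bond has started to change, the two molecules are still as drawn on the left: `c1ccc([C:2]([CH:10]=[C:1]=[O:7])=[O:6])cc1.Cl[C:3]#[CH:4]>>Cl[c:3]1[o:6][c:2](-c2ccccc2)[cH:10][c:1](=[O:7])[cH:4]1`. The step drawn here, read from left to right, is a [4+2] cycloaddition of an alpha-oxoketene with an alkyne to a 4H-pyran-4-one.

The oxoketene, `[O:7]=[C:1]=[CH:10][C:2](=[O:6])c1ccccc1`, holds its reacting atoms in one chain: O6 is double-bonded to C2, C2 is singly bonded to C10, C10 is double-bonded to C1, and C1 is double-bonded to O7. C2 carries a phenyl ring, C10 carries one hydrogen, and C1 carries nothing beyond C10 and O7. The alkyne, `[CH:4]#[C:3]Cl`, has the triple bond C3-C4, with chlorine on C3 and hydrogen on C4.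

Reading across to the product, `[O:7]=[c:1]1[cH:4][c:3](Cl)[o:6][c:2](-c2ccccc2)[cH:10]1`, two bonds form: O6-C3 and C1-C4. The chlorine-bearing carbon of the alkyne is the one that joins the oxygen O6, and the hydrogen-bearing carbon is the one that joins the ketene carbon C1. One new bond therefore links an oxygen to a carbon bearing chlorine; the other links two carbons, one bearing hydrogen and the other bearing O7. No bond is drawn as breaking. The atoms O6, C2, C10 and C1 of the oxoketene and C3 and C4 of the alkyne make up the new ring. As drawn, the product has six ring atoms, one oxygen and five carbons.

Within that ring the drawn bonds are redistributed. O6-C2 drops to a single bond, C2-C10 rises to a double bond, C10-C1 drops to a single bond, and the triple bond C3-C4 ends as a double bond. In the product the phenyl ring remains on C2, next to O6, and the chlorine remains on C3, on the other side of O6. C10 and C4 each keep their hydrogen, and they flank C1, which holds O7 as the carbonyl oxygen of the ring ketone.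

The drawing gives the two ends of the path. The question that remains is where between them the saddle point lies.

How far a bond has come means the share that it has made of its change in Wiberg bond order between the path's two ends; energies are electronic, at B3LYP-D3(BJ)/def2-SVP, in the gas phase, counted from the complex of the two partners. 19.3 kcal/mol is the barrier, -63.7 kcal/mol the reaction energy. At the saddle point O6-C3 measures 2.27 Å (bond order 0.14) and C1-C4 measures 2.06 Å (bond order 0.34). There the two forming bonds have come 22% of their way on the mean; in its class, 292 steps computed alike, the median is 24% and eight of ten lie between 15% and 27%: this step lies inside that span. Up to a reaction energy of -58.4 kcal/mol, their median, these steps make up the more downhill half, with saddle points at a median of 23%; the other half at 25%: in this class the bonds have come less far at the saddle points of the more downhill steps; this step is of the more downhill half. Over 167 classes computed alike the classes' saddle points lie at a median of 26% in the most downhill third of the classes, by their median reaction energies (-107.9 kcal/mol to -35.0 kcal/mol), of 39% in the middle third and of 51% in the third at the uphill end (-7.8 kcal/mol to +38.4 kcal/mol); this step's class, at -58.4 kcal/mol, stands in the first third; for related steps textbooks know this direction, the more downhill the earlier the saddle point, as the Hammond postulate. In 0 of every 100 steps of this step's class the bond that stands in O6-C3's place is further along at the saddle point than the one in C1-C4's, in 65 the other way round; in 35 the two are level or no call can be made; in this step C1-C4 is the further along. In this step's class the bonds have come within 9 points of the class's median in eight of ten or more of the steps: so much to allow for on a next step of the class; less far the more downhill that next step is.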